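I start with the ring of atoms in which the bonds change, and I need the drawing for that: `CC[c:9]1o[cH:2][cH:6][cH:8]1.C/[N:5]=[CH:7]/c1ccoc1>>CC[C@@:9]12O[C@@H:2]([CH:6]=[CH:8]1)[C@H:7](c1ccoc1)[N:5]2C`. At the saddle point six atoms make that ring: C2, C6, C8, C9, N5 and C7. Its shape is exo. Now I read the two sides. In `CC[c:9]1[cH:8][cH:6][cH:2]o1`, C9 carries the ethyl group, and the ring oxygen joins C9 to C2. In `C/[N:5]=[CH:7]/c1ccoc1`, N5 carries the methyl group, and C7 carries a five-membered ring with oxygen in it. Two bonds form: C2-C7 and C9-N5. C7-N5 drops to a single bond. C2-C6 drops to a single bond, and so does C8-C9. C6-C8 rises to a double bond. The product keeps the oxygen as a bridge between C2 and C9. The step drawn here, read from left to right, is a hetero-Diels-Alder reaction of a diene with a heterodienophile.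

I fix the geometry next. The saddle point and the minima on both sides were optimised at B3LYP-D3(BJ)/def2-SVP. Every other level here is a single point on those structures. What does each of those levels do to the barrier? Which way does each shift go? What are the barriers themselves? And where does the reaction energy land at each level? I settle the convention now: unless something else is named, an energy here is an electronic energy at B3LYP-D3(BJ)/def2-SVP in the gas phase and a barrier is counted from the separated molecules.

I begin with a swap of the basis set alone. From B3LYP-D3(BJ)/def2-SVP to B3LYP-D3(BJ)/6-31G(d)//B3LYP-D3(BJ)/def2-SVP the barrier, counted from the separated molecules, moves by 0.1 kcal/mol: the two values count as about the same; both barriers are in electronic energy in the gas phase. Now I hold the basis set of the geometry's level and swap the functional. From B3LYP-D3(BJ)/def2-SVP to PBE0-D3(BJ)/def2-SVP//B3LYP-D3(BJ)/def2-SVP the barrier, counted from the separated molecules, falls by 4.2 kcal/mol; both barriers are in electronic energy in the gas phase. A third functional goes on that same basis set. From B3LYP-D3(BJ)/def2-SVP to ωB97X-D/def2-SVP//B3LYP-D3(BJ)/def2-SVP the barrier, counted from the separated molecules, moves by 0.6 kcal/mol: the two values count as about the same; both barriers are in electronic energy in the gas phase. I keep that third functional and take the other basis set. From B3LYP-D3(BJ)/def2-SVP to ωB97X-D/def2-TZVP//B3LYP-D3(BJ)/def2-SVP the barrier, counted from the separated molecules, rises by 5.4 kcal/mol; both barriers are in electronic energy in the gas phase. One level remains, a fourth functional on that basis set. From B3LYP-D3(BJ)/def2-SVP to M06-2X/def2-TZVP//B3LYP-D3(BJ)/def2-SVP the barrier, counted from the separated molecules, rises by 3.2 kcal/mol; both barriers are in electronic energy in the gas phase.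

Now the barriers, in the same sequence. I anchor on a barrier that comes to 24.9 kcal/mol above the separated molecules, in electronic energy at B3LYP-D3(BJ)/def2-SVP in the gas phase. Next I write down a barrier that comes to 25.0 kcal/mol above the separated molecules, in electronic energy at B3LYP-D3(BJ)/6-31G(d)//B3LYP-D3(BJ)/def2-SVP in the gas phase. The swap of functional brings a barrier that comes to 20.7 kcal/mol above the separated molecules, in electronic energy at PBE0-D3(BJ)/def2-SVP//B3LYP-D3(BJ)/def2-SVP in the gas phase. The third functional gives a barrier that comes to 25.5 kcal/mol above the separated molecules, in electronic energy at ωB97X-D/def2-SVP//B3LYP-D3(BJ)/def2-SVP in the gas phase. On the other basis set I note a barrier that comes to 30.3 kcal/mol above the separated molecules, in electronic energy at ωB97X-D/def2-TZVP//B3LYP-D3(BJ)/def2-SVP in the gas phase. The fourth functional closes the list with a barrier that comes to 28.1 kcal/mol above the separated molecules, in electronic energy at M06-2X/def2-TZVP//B3LYP-D3(BJ)/def2-SVP in the gas phase.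

Now the product against the two reactants, level by level. I begin with a 2.5 kcal/mol reaction energy between the separate, relaxed molecules of the two sides, in electronic energy at B3LYP-D3(BJ)/def2-SVP in the gas phase. Beneath it I write a 2.6 kcal/mol reaction energy between the separate, relaxed molecules of the two sides, in electronic energy at B3LYP-D3(BJ)/6-31G(d)//B3LYP-D3(BJ)/def2-SVP in the gas phase. The next entry is a -6.1 kcal/mol reaction energy between the separate, relaxed molecules of the two sides, in electronic energy at PBE0-D3(BJ)/def2-SVP//B3LYP-D3(BJ)/def2-SVP in the gas phase. Then comes a -4.2 kcal/mol reaction energy between the separate, relaxed molecules of the two sides, in electronic energy at ωB97X-D/def2-SVP//B3LYP-D3(BJ)/def2-SVP in the gas phase. I add a 1.4 kcal/mol reaction energy between the separate, relaxed molecules of the two sides, in electronic energy at ωB97X-D/def2-TZVP//B3LYP-D3(BJ)/def2-SVP in the gas phase. The final entry is a 1.8 kcal/mol reaction energy between the separate, relaxed molecules of the two sides, in electronic energy at M06-2X/def2-TZVP//B3LYP-D3(BJ)/def2-SVP in the gas phase. Outside that comparison, ωB97M-V/def2-TZVP, which benchmarks usually find more accurate, gives this step a barrier of 27.2 kcal/mol and a reaction energy of -2.0 kcal/mol on the same geometries. Whether the step is uphill or downhill therefore depends on the level.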